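The three-atom chain of `CC[C:6]#[N+:9][N-:8]C` carries an ethyl group on C6 and a methyl group on N8, with N9 between them bearing no group. As drawn, N9 has a formal positive charge and N8 a formal negative charge. The partner `C/[CH:4]=[CH:5]\C=O` has a double bond between C4 and C5, with a methyl group on C4 and a formyl group on C5. These two groups stand cis across the double bond.

Which ends can meet? Each end of the chain can bond to either carbon of the double bond, and that gives two paths. On the formyl-bearing carbon at carbon path, C6-C5 and N8-C4 form, as in `CC[C:6]#[N+:9][N-:8]C.C/[CH:4]=[CH:5]\C=O>>CC[C:6]1=[N:9][N:8](C)[C@H:4](C)[C@@H:5]1C=O`. On the formyl-bearing carbon at nitrogen path, C6-C4 and N8-C5 form, as in `CC[C:6]#[N+:9][N-:8]C.C/[CH:4]=[CH:5]\C=O>>CC[C:6]1=[N:9][N:8](C)[C@@H:5](C=O)[C@H:4]1C`. Each product has a ring of five atoms. In both paths C4-C5 drops to a single bond, and C6-N9 is drawn triple on the left and double in the ring.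

What would one expect from the structures alone? The forecaster reasoned that C6 would be the nucleophilic end of the chain and N8 the less nucleophilic end. It reasoned that the vacant orbital of the aldehyde partner would be concentrated on C4, and that C5 would carry developing negative charge best. The forecaster judged that C6 meeting C4 and N8 meeting C5 would be the better match. The forecaster expected that the formyl-bearing carbon at nitrogen path would have the lower barrier, and it also guessed the size of the gap.

For the energies from here on, energies are given in electronic energy at ωB97M-V/def2-TZVP//B3LYP-D3(BJ)/def2-SVP in the gas phase and a barrier is counted from the separated molecules, unless something else is named. The blind forecast that the formyl-bearing carbon at nitrogen path would have the lower barrier does not hold: the barrier in electronic energy above the separated molecules at ωB97M-V/def2-TZVP//B3LYP-D3(BJ)/def2-SVP in the gas phase on the formyl-bearing carbon at carbon path, -1.1 kcal/mol, is lower than that on the formyl-bearing carbon at nitrogen path, 1.1 kcal/mol. On the size of the gap, the blind forecast of 2.2 kcal/mol for the gap by which the formyl-bearing carbon at nitrogen path would lie below the other, both barriers taken in electronic energy above the separated molecules at ωB97M-V/def2-TZVP//B3LYP-D3(BJ)/def2-SVP in the gas phase, came out 4.4 kcal/mol too large.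

Which path comes out ahead in the calculation? The formyl-bearing carbon at carbon path is favoured over the formyl-bearing carbon at nitrogen path, of the paths computed. Put as a single number, the barrier in electronic energy above the separated molecules at ωB97M-V/def2-TZVP//B3LYP-D3(BJ)/def2-SVP in the gas phase of the formyl-bearing carbon at carbon path lies 2.2 kcal/mol below that of the formyl-bearing carbon at nitrogen path.

What do the two transition states look like? Each holds the reacting atoms in a ring of five atoms, and the carbonyl group is s-trans in both. For the bonds in this ring, the bond orders are of Wiberg's kind, in the IAO basis, at B3LYP-D3(BJ)/def2-SVP. The transition state is early in both paths.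

How far have the new bonds come on each path? Taking the carbon-carbon bond and then the carbon-nitrogen bond, C6-C5 has covered 19% of the way to its product bond order at the transition state of the formyl-bearing carbon at carbon path, and N8-C4 has covered 27% of the way to its product bond order. The same two kinds of bond on the other path give this: C6-C4 has covered 28% of the way to its product bond order at the transition state of the formyl-bearing carbon at nitrogen path, and N8-C5 has covered 15% of the way to its product bond order.

How do the two transition states compare as wholes? Counting both new bonds at once, the mean share of their change in bond order that the two forming bonds have made at the transition state of the formyl-bearing carbon at nitrogen path, 22%, and that at the transition state of the formyl-bearing carbon at carbon path, 23%, are about the same. On the balance between the two new bonds, the synchronicity at the transition state of the formyl-bearing carbon at nitrogen path, 0.70, is smaller than that at the transition state of the formyl-bearing carbon at carbon path, 0.83.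

What of the two rings formed? Between the products and the separate starting molecules, the reaction energy in electronic energy between the separate, relaxed molecules of the two sides at ωB97M-V/def2-TZVP//B3LYP-D3(BJ)/def2-SVP in the gas phase on the formyl-bearing carbon at nitrogen path, -68.8 kcal/mol, and that on the formyl-bearing carbon at carbon path, -69.7 kcal/mol, are about the same.

One question remains: what barriers does the method of the geometries give for the same fork? Here the barrier in electronic energy above the separated molecules at B3LYP-D3(BJ)/def2-SVP in the gas phase on the formyl-bearing carbon at carbon path, -3.9 kcal/mol, is lower than that on the formyl-bearing carbon at nitrogen path, -2.3 kcal/mol.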